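A: Seeing `C/[CH:8]=[C:4](C)\[C:2](N)=[CH:6]/O` beside `C[CH:8]1[C:4](C)=[C:2](N)[CH:6]1O`, the forecaster thought at once of a four-electron ring closure. The chain runs C8, C4, C2, C6, and its two end carbons are joined in the product.

B: What do the drawings themselves say about the bonds?

A: C6-C8 forms. C2-C6 drops to a single bond, C2-C4 rises to a double bond, and C4-C8 drops to a single bond. The product ring as drawn has four carbons. The amino group stands on C2, the hydroxy group on C6, and methyl groups stand on C4 and on C8.

B: How did the forecaster get from there to a height for the climb?

A: The forecaster reasoned that closures of this kind should be costly. It reasoned that the open chain would give up its extended conjugation, and that the saddle point would carry a partly made sigma bond across a twisted pi array. The forecaster thought the termini would have to turn in the conrotatory sense for the end orbitals to overlap in phase.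

B: And the substituents?

A: The forecaster argued that the hydroxy group on C6 and the methyl group on C8 would act as donors at the termini. It expected them to steady the saddle point and to ease the turning of the ends. The barrier was expected to come out under that of an unsubstituted diene. The forecaster judged the methyl group on C4 to be mainly a spectator.

B: What about the geometry at the top?

A: The forecaster pictured the new bond roughly midway between the open distance and the final single bond, with the termini expected to be pyramidalizing already. The forecaster concluded from that geometric progress that the transition state would be central.

B: Then to the calculation. Which convention do the energies use?

A: For the convention, what follows is electronic energy at ωB97M-V/def2-TZVP on geometries from B3LYP-D3(BJ)/def2-SVP in the gas phase wherever nothing else is named, with each barrier counted from the minimum at the reactant end of the path. The optimised saddle point has a single imaginary frequency of 535i cm-1, and the climb to it appears as a barrier in electronic energy above the minimum at the reactant end of the path at ωB97M-V/def2-TZVP//B3LYP-D3(BJ)/def2-SVP in the gas phase that comes to 51.6 kcal/mol.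

B: Against the estimate?

A: The blind forecast of 40.0 kcal/mol for the barrier in electronic energy above the minimum at the reactant end of the path at ωB97M-V/def2-TZVP//B3LYP-D3(BJ)/def2-SVP in the gas phase lies 11.6 kcal/mol under the calculated value.

B: And across the whole step?

A: The closure ends with a reaction energy in electronic energy between the minima at the two ends of the path at ωB97M-V/def2-TZVP//B3LYP-D3(BJ)/def2-SVP in the gas phase that comes to 2.4 kcal/mol.

B: How long is the new bond at the top?

A: The computed geometry shows C6-C8 measuring 2.27 Å at the transition state; for comparison, the closed ring has C6-C8 measuring 1.58 Å at the product end of the path. On that distance, the blind forecast of 2.15 Å for C6-C8 at the transition state is 0.12 Å shorter than the calculated value and counts as a hit.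

B: How are bond orders defined here?

A: A word on definitions: the bond orders are of Wiberg's kind, in the IAO basis and the charges are IAO charges, at B3LYP-D3(BJ)/def2-SVP. The saddle point carries a bond order of 0.50 for C6-C8 at the transition state, and around the chain stand a bond order of 1.23 for C2-C6, a bond order of 1.44 for C2-C4 and a bond order of 1.32 for C4-C8.

B: Do the end carbons change in charge?

A: One terminus goes from C6 with a charge of 0.01 e at the reactant end of the path to C6 with a charge of 0.04 e at the transition state. The other goes from C8 with a charge of -0.16 e at the reactant end of the path to C8 with a charge of -0.14 e at the transition state.

B: How does the path run, and where does the top lie on it?

A: In the calculation along the path the bonds change in one stage, and C6-C8 has made 51% of its change in bond order at the transition state. As to its place, the blind forecast that the transition state would be central holds: this is a central transition state.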